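`CS[C:2](=[S:3])[O:6][C@@H:1](C=O)[CH2:5]c1ccco1`

H5-S3 is the bond to be made, and H5-C5 and C1-O6 are the bonds to be broken, in the reaction `CS[C:2](=[S:3])[O:6][C@@H:1](C=O)[CH2:5]c1ccco1>>CS[C:2]([SH:3])=[O:6].O=C/[CH:1]=[CH:5]/c1ccco1`. As drawn, from left to right, this step is a Chugaev elimination.

The reactant, `CS[C:2](=[S:3])[O:6][C@@H:1](C=O)[CH2:5]c1ccco1`, is a xanthate. Its C2 carries a methylsulfanyl group, the doubly bonded sulfur S3 and the oxygen O6, and O6 links C2 to C1. C1 is a stereocentre bearing a hydrogen, a formyl group, O6 and C5. C5 is a methylene carbon bearing a furan ring, attached at the ring carbon next to the ring oxygen, and H5 is one of its two hydrogens.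

The product side holds two separate molecules. One is `CS[C:2](=[O:6])[SH:3]`, in which C2 still carries the methylsulfanyl group, S3 is a thiol sulfur bearing the former H5, and O6 is a carbonyl oxygen. O6-C2 rises to a double bond and C2-S3 drops to a single bond. The other is the unsaturated aldehyde `O=C/[CH:1]=[CH:5]/c1ccco1`, in which C5-C1 rises to a double bond. The formyl group on C1 and the furan ring on C5 stand trans across that double bond, and C1 is no longer a stereocentre.

All energies are electronic energies in the gas phase; the geometries come from B3LYP-D3(BJ)/def2-SVP and stay the same at both levels; reaction energies are differences between the separate, relaxed molecules of the two sides. The reaction energy of this step is 4.5 kcal/mol at B3LYP-D3(BJ)/def2-SVP, 5.5 kcal/mol at ωB97M-V/def2-TZVP, a shift of +1.0 kcal/mol. Within the class, over 224 counted steps, shifts run from -3.4 kcal/mol to -0.6 kcal/mol in eight cases of ten, with a median of -2.2 kcal/mol; among those counted, this step lies over that span. On a further step of the class, the reaction energy at ωB97M-V/def2-TZVP is estimated as the one at B3LYP-D3(BJ)/def2-SVP less 2.2 kcal/mol, usually to within 1.6 kcal/mol, that span's farthest reach from its median; the margin tells how well the one level can stand in for the other in this class, not how accurate either is; the margin, 1.6 kcal/mol, is more than half of the median's 2.2 kcal/mol: the rule tells which way the reaction energy shifts rather than by how much. For this step the rule yields 4.5 kcal/mol less 2.2 kcal/mol, that is 2.3 kcal/mol, against 5.5 kcal/mol at ωB97M-V/def2-TZVP, a gap of 3.2 kcal/mol, outside the margin; the rule aside, only 1.0 kcal/mol separates the value at B3LYP-D3(BJ)/def2-SVP from the value at ωB97M-V/def2-TZVP: the estimate lies further off than that.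

How often such an estimate holds was counted on some computed cases of the class; for further cases it may hold less often.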